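Bonds to make and break in `C[N:2]1[C:3](=[O:9])[C:8](=O)[C:7](Cl)=[C:6]1c1ccccc1F>>C/[N:2]=[C:6](\c1ccccc1F)[C:7](Cl)=[C:8]=O.[C-:3]#[O+:9]`: N2-C3 and C3-C8 break, and no two separate atoms become bonded.

As drawn, from left to right, this step is a loss of carbon monoxide from a pyrrole-2,3-dione to an imidoylketene.

The reactant is a five-membered ring of N2, C3, C8, C7 and C6, with one nitrogen and four carbons. N2 carries a methyl group and is bonded to C3 and C6. C3 and C8 are neighbouring carbonyl carbons: C3 holds O9 by a double bond, and C8 holds an unlabelled oxygen by a double bond. C7 carries chlorine and is double-bonded to C6. C6 carries a phenyl ring with a fluorine on the carbon next to the point of attachment.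

C3 has N2, C8 and O9 as its only partners, so breaking N2-C3 and C3-C8 frees C3 and O9 as a separate molecule, carbon monoxide. In that molecule C3-O9 is drawn as a triple bond, with a formal negative charge on C3 and a formal positive charge on O9.

The other product is an open chain. N2-C6 rises to a double bond, which makes N2 an imine nitrogen. C7-C6 drops to a single bond. C8-C7 rises to a double bond, and C8 is then a ketene carbon with double bonds to C7 and to its oxygen.

Each barrier stands above the reactant at its lowest located minimum; all barriers rest on electronic energies from B3LYP-D3(BJ)/def2-SVP; no structure was relaxed in a solvent model: each such model acts on the gas-phase geometries as they are.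

For this step a barrier of 50.2 kcal/mol in the gas phase stands beside one of 52.9 kcal/mol in a conductor-like polarizable continuum model of toluene, and the shift is +2.7 kcal/mol.

Looking at all 245 counted steps of this class, this change of medium moves the barrier by +2.8 kcal/mol in the median; +2.1 kcal/mol to +3.2 kcal/mol covers eight of ten steps; this step is one of the counted; it lies within that span.

For a further step that belongs to this class, add 2.8 kcal/mol to the value in the gas phase, and the result estimates that step's barrier in the conductor-like model of toluene, plus or minus 0.7 kcal/mol (so far does the span reach from its median); the margin speaks of the shift alone and leaves open whether the continuum model is right.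

With this step's own numbers the rule reads 50.2 kcal/mol plus 2.8 kcal/mol, or 53.0 kcal/mol; computed in the conductor-like model of toluene, the barrier is 52.9 kcal/mol; the two lie 0.1 kcal/mol apart, inside the margin; without the 2.8 kcal/mol of the rule the gap is 2.7 kcal/mol.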